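Bonds to track in `CC/[C:9](=[N:5]\C(F)(F)F)[N:1](C)[C:4](C)=O>>CC/[C:9]([N:5](C(F)(F)F)[C:4](C)=O)=[N:1]\C`: C4-N5 has to be made and C4-N1 has to be broken. As drawn, from left to right, this step is a 1,3-shift of an acyl group between the two nitrogens of an amidine.

Start with the reactant, `CC/[C:9](=[N:5]\C(F)(F)F)[N:1](C)[C:4](C)=O`. C9 is the amidine carbon: it carries an ethyl group, a double bond to N5 and a single bond to N1. N5 carries a trifluoromethyl group and nothing else beyond that double bond. N1 has three single bonds, to C9, to a methyl group and to C4. C4 is the carbonyl carbon of the acetyl group, with its own methyl group and its oxygen, and this is the atom that changes partner. Neither nitrogen has a hydrogen, and neither molecule has a formal charge.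

In the product, `CC/[C:9](=[N:1]\C)[N:5]([C:4](C)=O)C(F)(F)F`, the new C4-N5 bond gives N5 the acetyl group beside its trifluoromethyl group. C9-N5 drops to a single bond and N1-C9 rises to a double bond, with the methyl group as the sole substituent left on N1.

Electronic energies in the gas phase, barriers from the reactant at its lowest located minimum; both levels on geometries from B3LYP-D3(BJ)/def2-SVP. +0.5 kcal/mol: by so much this step's barrier moves from B3LYP/def2-SVP, 30.5 kcal/mol, to B3LYP-D3(BJ)/def2-SVP, 31.0 kcal/mol. The median move among 86 steps of its class computed alike is -0.2 kcal/mol; eight of ten are found in the span from -1.0 kcal/mol to +0.7 kcal/mol: this step lies inside that span. In the median the class hardly moves, by -0.2 kcal/mol: what matters is the allowance; the class's median added to the barrier at B3LYP/def2-SVP estimates the barrier at B3LYP-D3(BJ)/def2-SVP for a next step computed alike, 0.9 kcal/mol being the allowance: no fewer than eight of ten counted steps lay within the allowance. Left as they are, this step's two barriers are 0.5 kcal/mol apart; the sum with the median, 30.3 kcal/mol, is 0.7 kcal/mol off, within the allowance; for this one step adding the median widens the miss. This step belongs to the 86 steps counted.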